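How high is the barrier for `C[CH:7](C)[N+:9](C)(C)/C=[C-:2]/N>>C[CH:7](C)/[C:2](N)=C\[N:9](C)C`, and what does its transition state look like?

The forecaster reasoned that a carbanion tied to a positive nitrogen should pull a substituent off that nitrogen and onto itself. Let us read the drawing together before going further. N9 carries the positive charge and four groups: C7 of the isopropyl group, two methyl groups and a vinylic carbon. That vinylic carbon is double-bonded to C2, and C2 carries the negative charge and an amino group. N9 and C2 are both bonded to that vinylic carbon, so C7 has to travel from one end of this short chain to the other. In the step drawn, C7-N9 breaks and C7-C2 forms. On the right-hand side the formal charges are gone: N9 is neutral and holds two methyl groups and the vinylic carbon, while C2 holds C7, the amino group and its double bond.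

With that in front of us, we can follow the reasoning toward a forecast. The forecaster pictured a single concerted motion of C7 from N9 to C2. It reasoned that an isolated zwitterion would have nothing around it to ease its separated charges. It expected the neutral product to lie far below the reactant, and that energy release should pull the transition state toward the reactant side. Against this, the forecaster argued that the migrating carbon must stay bonded to both ends at once in an awkward geometry. It judged that such a shift would be electronically unfavourable and would cost energy even with so much to release. It thought the two methyl groups on C7 should help the migration. It expected the amino group on C2 to spread some negative charge and to make the climb slightly harder. The forecaster judged that the barrier would come from a balance of the energy release against the difficult geometry. It expected a central transition state despite the energy release, with C7-N9 stretched well past a normal length and C7-C2 somewhat longer still.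

Now we can turn to the calculation. Every energy from here on follows one convention: unless something else is named, an energy here is an electronic energy at ωB97M-V/def2-TZVP on geometries from B3LYP-D3(BJ)/def2-SVP in the gas phase, and a barrier is counted from the minimum at the reactant end of the path. Begin with the shape of the path: the path has a single stage. The vibration that carries the atoms across has a single imaginary frequency of 362i cm-1. Of the stretching of the two forming and breaking bonds in the imaginary mode, C7-N9 makes up 73%.

The natural next question is the height of the climb. The calculation arrives at a barrier in electronic energy above the minimum at the reactant end of the path at ωB97M-V/def2-TZVP//B3LYP-D3(BJ)/def2-SVP in the gas phase that comes to 38.9 kcal/mol. The blind forecast of 32.0 kcal/mol for the barrier in electronic energy above the minimum at the reactant end of the path at ωB97M-V/def2-TZVP//B3LYP-D3(BJ)/def2-SVP in the gas phase lies 6.9 kcal/mol under the calculated value.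

To see the whole step in energy, look at its two ends. Next comes a reaction energy in electronic energy between the minima at the two ends of the path at ωB97M-V/def2-TZVP//B3LYP-D3(BJ)/def2-SVP in the gas phase that comes to -56.5 kcal/mol.

Now the bonds, one at a time, beginning with the one to nitrogen. The path opens with C7-N9 measuring 1.56 Å at the reactant end of the path and passes through C7-N9 measuring 2.09 Å at the transition state. The forecast of 1.98 Å for C7-N9 is 0.11 Å shorter than the calculated value and counts as a hit.

The carbon side deserves the same patient look. For this bond the path closes with C7-C2 measuring 1.52 Å at the product end of the path and passes on the way through C7-C2 measuring 2.43 Å at the transition state. The forecast of 2.15 Å for C7-C2 is 0.28 Å shorter than the calculated value.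

Beside lengths we can ask about electrons. One convention covers what comes next: bond orders are Wiberg bond orders in the IAO basis and charges are IAO charges, at B3LYP-D3(BJ)/def2-SVP. The three atoms at the centre of the change each have a pair of charges to compare. Compare a charge of -0.31 e on C2 at the reactant end of the path with a charge of -0.16 e on C2 at the transition state. Set a charge of 0.08 e on N9 at the reactant end of the path beside a charge of -0.06 e on N9 at the transition state as well. The third pair is a charge of 0.02 e on C7 at the reactant end of the path and a charge of 0.04 e on C7 at the transition state.

Last comes the question of how far the bonds have come. The optimised structure has a bond order of 0.42 for C7-N9 and a bond order of 0.34 for C7-C2. In terms of change, C7-N9 has made 52% of its change in bond order, and C7-C2 has made 34% of its change in bond order. The two forming and breaking bonds have made 43% of their change in bond order on average. The blind forecast that the transition state would be central holds: this is a central transition state.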